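Two new bonds to make in `CC(C)(C)[N+:3](=[CH2:5])[O-:6].c1csc([C:4]#[CH:1])c1>>CC(C)(C)[N:3]1[CH2:5][C:4](c2cccs2)=[CH:1][O:6]1`: C5-C4 and O6-C1. C5-N3 drops to a single bond, and C4-C1 drops to a double bond. Reading the drawing: C5 is the methylene carbon on N3, O6 is the oxygen on N3, and the tert-butyl group stays on N3. C4 carries the thiophene ring and C1 is the terminal alkyne carbon. The new bonds join these ends, so N3, C5, C4, C1 and O6 close into a ring in the product.

The step drawn here, read from left to right, is a 1,3-dipolar cycloaddition of a nitrone to an alkyne.

The geometries come from B3LYP-D3(BJ)/def2-SVP: the saddle point and the minima on both sides were optimised there, and at that saddle point the reacting atoms form a ring of five atoms. Every other level here is a single point on those geometries. How high is the barrier at each level? How large is the shift from the geometry's own level to each of the others? And what does the reaction energy come to each time?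

Unless something else is named, barriers are counted from the separated molecules and given in electronic energy, in the gas phase, at B3LYP-D3(BJ)/def2-SVP.

The reference for this step is a 7.4 kcal/mol barrier above the separated molecules, in electronic energy at B3LYP-D3(BJ)/def2-SVP in the gas phase. The whole step has a reaction energy that comes to -50.3 kcal/mol between the separate, relaxed molecules of the two sides, in electronic energy at B3LYP-D3(BJ)/def2-SVP in the gas phase.

Begin with the basis set: the next level keeps the functional of the geometry's own level. Here the step carries a 12.5 kcal/mol barrier above the separated molecules, in electronic energy at B3LYP-D3(BJ)/def2-TZVP//B3LYP-D3(BJ)/def2-SVP in the gas phase. Put as a shift, going from B3LYP-D3(BJ)/def2-SVP to B3LYP-D3(BJ)/def2-TZVP//B3LYP-D3(BJ)/def2-SVP, in electronic energy in the gas phase, raises the barrier, counted from the separated molecules, by 5.1 kcal/mol. The whole step has a reaction energy that comes to -43.1 kcal/mol between the separate, relaxed molecules of the two sides, in electronic energy at B3LYP-D3(BJ)/def2-TZVP//B3LYP-D3(BJ)/def2-SVP in the gas phase.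

Next, a second functional on that same basis set. The step now carries a 10.3 kcal/mol barrier above the separated molecules, in electronic energy at PBE0-D3(BJ)/def2-TZVP//B3LYP-D3(BJ)/def2-SVP in the gas phase. As a shift, going from B3LYP-D3(BJ)/def2-SVP to PBE0-D3(BJ)/def2-TZVP//B3LYP-D3(BJ)/def2-SVP, in electronic energy in the gas phase, raises the barrier, counted from the separated molecules, by 2.9 kcal/mol. For the whole step there is a reaction energy that comes to -52.2 kcal/mol between the separate, relaxed molecules of the two sides, in electronic energy at PBE0-D3(BJ)/def2-TZVP//B3LYP-D3(BJ)/def2-SVP in the gas phase.

Back to the basis set of the geometry's own level, with another functional. This single point gives the step a 10.2 kcal/mol barrier above the separated molecules, in electronic energy at ωB97X-D/def2-SVP//B3LYP-D3(BJ)/def2-SVP in the gas phase. Again as a shift, going from B3LYP-D3(BJ)/def2-SVP to ωB97X-D/def2-SVP//B3LYP-D3(BJ)/def2-SVP, in electronic energy in the gas phase, raises the barrier, counted from the separated molecules, by 2.8 kcal/mol. The whole step has a reaction energy that comes to -55.3 kcal/mol between the separate, relaxed molecules of the two sides, in electronic energy at ωB97X-D/def2-SVP//B3LYP-D3(BJ)/def2-SVP in the gas phase.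

That leaves one more level, with a functional and a basis set of its own. The step carries a 9.6 kcal/mol barrier above the separated molecules, in electronic energy at M06-2X/6-31G(d)//B3LYP-D3(BJ)/def2-SVP in the gas phase. In shift form, going from B3LYP-D3(BJ)/def2-SVP to M06-2X/6-31G(d)//B3LYP-D3(BJ)/def2-SVP, in electronic energy in the gas phase, raises the barrier, counted from the separated molecules, by 2.2 kcal/mol. For the whole step the entry is a reaction energy that comes to -55.3 kcal/mol between the separate, relaxed molecules of the two sides, in electronic energy at M06-2X/6-31G(d)//B3LYP-D3(BJ)/def2-SVP in the gas phase.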